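The groups on and next to the reacting atoms can be read from the drawing: `C[N+:3](C)([C:6]1([CH3:5])CCCC1)[O-:9]>>C1CC[C:6](=[CH2:5])C1.C[N:3](C)[OH:9]`. As drawn, from left to right, this step is a Cope elimination. The left side is one molecule, `[CH3:5][C:6]1([N+:3](C)(C)[O-:9])CCCC1`, and its ring has five carbon atoms. One ring carbon, C6, carries two groups outside the ring: a methyl group, C5, and the nitrogen N3. N3 bears a formal positive charge; it also holds two methyl groups and O9, which bears a formal negative charge. H5 is one of the three hydrogens on C5. The chain of atoms that reacts runs from H5 through C5, C6 and N3 to O9. The right side is two neutral molecules. One, `[CH2:5]=[C:6]1CCCC1`, is a hydrocarbon with C6 in the ring and C5 as a methylene end. The other, `C[N:3](C)[OH:9]`, has N3 with its two methyl groups and O9 carrying the former H5. On the product side H5-O9 is the new bond. H5-C5 and C6-N3 are gone: H5 passes from C5 to O9, and C6 and N3 stand in separate molecules. C5-C6 rises to a double bond. By reaction energy is meant the difference between the separate, relaxed molecules of the two sides; the two levels differ in how the energy is computed, not in the structures: the geometries are those of B3LYP-D3(BJ)/def2-SVP; the comparison is of electronic energies in the gas phase. From B3LYP/def2-SVP to B3LYP-D3(BJ)/def2-SVP this step's reaction energy goes from -3.0 kcal/mol to 6.9 kcal/mol; that is a shift of +9.9 kcal/mol; the reaction energy's sign turns between the two levels. For this class (61 counted steps), the median shift is +8.2 kcal/mol and eight of ten fall between +6.5 kcal/mol and +10.3 kcal/mol; this step, one of those counted, lies inside that span. For a further step in this class, add 8.2 kcal/mol to its reaction energy at B3LYP/def2-SVP to estimate the one at B3LYP-D3(BJ)/def2-SVP; 2.1 kcal/mol is the margin, that span's farthest reach from its median; the margin tells how well the one level can stand in for the other in this class, not how accurate either is. On this step: -3.0 kcal/mol plus 8.2 kcal/mol gives 5.2 kcal/mol; at B3LYP-D3(BJ)/def2-SVP the calculation gives 6.9 kcal/mol, a gap of 1.7 kcal/mol, inside the margin.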